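`CC(=O)/[CH:4]=[N+:8](/C)[O-:2].CO[C:1]#[CH:7]>>CO[C:1]1=[CH:7][C@@H:4](C(C)=O)[N:8](C)[O:2]1`

`CC(=O)/[CH:4]=[N+:8](/C)[O-:2].Br[C:1]#[CH:7]>>CC(=O)[C@@H:4]1[N:8](C)[O:2][C:1](Br)=[CH:7]1`

As drawn, from left to right, either reaction is a 1,3-dipolar cycloaddition of a nitrone to an alkyne.

Both reactions start from one nitrone. Its carbon C4 is double-bonded to N8 and carries a hydrogen and an acetyl group; N8 carries a methyl group and O2, with a formal positive charge on N8 and a formal negative charge on O2. The partner in each case is a terminal alkyne, with C1 triple-bonded to C7 and a hydrogen on C7. Two bonds form, C4-C7 and O2-C1, and no bond breaks as drawn. The C4-N8 double bond drops to a single bond, and the C7-C1 triple bond becomes a double bond. N8 and O2 carry no formal charge in the products. The one group that is changed sits directly on C1, an atom that receives a new bond. The methoxy member has a methoxy group there, attached through its oxygen, which makes its alkyne methoxyethyne; the bromo member has a bromine atom there, which makes its alkyne bromoethyne. Each product holds a five-membered ring of O2, C1, C7, C4 and N8, with the acetyl group on C4 and the methyl group on N8.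

The numbers compared are electronic energies in the gas phase; the zero of both barriers is the separated molecules; the energies at both levels rest on the geometries optimised at B3LYP-D3(BJ)/def2-SVP; no lower barrier is named where the two lie within 1.0 kcal/mol.

At B3LYP-D3(BJ)/def2-SVP one finds a barrier of 5.7 kcal/mol for the methoxy member and of 8.2 kcal/mol for the bromo member; the methoxy member's is the lower by 2.5 kcal/mol.

At B3LYP-D3(BJ)/def2-TZVP, the methoxy member has a barrier of 10.1 kcal/mol and the bromo member one of 11.6 kcal/mol; the methoxy member's is the lower by 1.5 kcal/mol.

The methoxy member's barrier moves by +4.4 kcal/mol from B3LYP-D3(BJ)/def2-SVP to B3LYP-D3(BJ)/def2-TZVP, the bromo member's by +3.4 kcal/mol; the gap between the two, counted as the bromo member's barrier less the methoxy member's, changes from +2.5 kcal/mol to +1.5 kcal/mol, by 1.0 kcal/mol.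

Taking the counted pairs of the class together, 438 pairs of 420 reactions, barriers move by 4.9 kcal/mol in the median, gaps by 0.4 kcal/mol, each taken without its sign; in eight of ten pairs the gap moves by 0.8 kcal/mol at most; of the 285 pairs whose gap is called at B3LYP-D3(BJ)/def2-SVP, the order at B3LYP-D3(BJ)/def2-TZVP is the same in 253, the reverse in none and too close to call in 32; this pair is one of those counted.

As for a further pair of this class, take the gap at B3LYP-D3(BJ)/def2-SVP as the estimate of the gap at B3LYP-D3(BJ)/def2-TZVP, usually to within 0.8 kcal/mol; against a gap's 0.4 kcal/mol, a barrier's own median move is 4.9 kcal/mol: twice as much or more; these numbers are on the change of level alone, not on how true either level is.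

This pair's gap moves by 1.0 kcal/mol, beyond the allowance of 0.8 kcal/mol; the methoxy member has the lower barrier at B3LYP-D3(BJ)/def2-SVP and at B3LYP-D3(BJ)/def2-TZVP alike: the order holds.

How often such an estimate holds was counted on some computed cases of the class; for further cases it may hold less often.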